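Bonds to make and break, labels as in the drawing: `COC(=O)[N-:6]/[N+:3](C)=[N:8]/C.CO[C:9]#[C:2]C>>COC(=O)[N:6]1[N:3](C)[N:8](C)[C:2](C)=[C:9]1OC`. The step drawn here, read from left to right, is a 1,3-dipolar cycloaddition of an azimine to an alkyne. N8-C2 and N6-C9 are the two bonds that form, and the drawing has no bond that breaks outright. N8-N3 is a double bond in the azimine and a single bond in the product. C2-C9 is a triple bond in the alkyne and a double bond in the product. N3-N6 is drawn as a single bond on both sides.

Now the partners, one at a time. The azimine `C/[N:8]=[N+:3](\C)[N-:6]C(=O)OC` is an open chain of three nitrogens, with N3 in the middle and N6 and N8 at the two ends. N6 carries the formal negative charge and the methoxycarbonyl group. N3 carries the formal positive charge and a methyl group. N8 carries a methyl group and is joined to N3 by the double bond. The alkyne `C[C:2]#[C:9]OC` has two different ends: C9 carries a methoxy group and C2 carries a methyl group. The pairing in the drawing is therefore fixed: the methyl-bearing nitrogen N8 goes to the methyl-bearing carbon C2, and N6, with its methoxycarbonyl group, goes to C9, with its methoxy group.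

What is new in the product `COC(=O)N1C(OC)=C(C)N(C)N1C` is a five-membered ring of three nitrogens in a row and two carbons, and it has no formal charges. Each ring atom keeps the substituent it brought.

The geometries come from B3LYP-D3(BJ)/def2-SVP; the barriers, electronic energies in the gas phase, count from the separated molecules. At B3LYP-D3(BJ)/def2-SVP this step's barrier is 5.7 kcal/mol, at B3LYP-D3(BJ)/def2-TZVP 11.6 kcal/mol: a move by +5.9 kcal/mol. Among the 255 steps of its class computed alike the median move is +5.2 kcal/mol; between +3.7 kcal/mol and +6.3 kcal/mol lie eight of ten: this step lies inside that span. A next step of this class computed alike: its barrier at B3LYP-D3(BJ)/def2-SVP plus the class's median, give or take 1.5 kcal/mol, is what to expect at B3LYP-D3(BJ)/def2-TZVP: it held in eight of ten or more of these steps. This step's own sum, 10.9 kcal/mol, misses its barrier at B3LYP-D3(BJ)/def2-TZVP by 0.7 kcal/mol: within the allowance.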